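Start with the groups around the reacting atoms in `CC(=O)[C:8]#[N+:1][O-:2].CCN(C)[C:4]#[N:3]>>CCN(C)[c:4]1[o:2][n:1][c:8](C(C)=O)[n:3]1`. On the left, C8 carries an acetyl group and is joined by a triple bond to N1, which bears the formal plus charge. O2 sits on N1 and bears the formal minus charge. In the other molecule, C4 carries a nitrogen with one ethyl and one methyl group, and C4 is joined by a triple bond to N3, which has no substituent.

What stands on the right? One ring of five atoms contains C4, O2, N1, C8 and N3. The acetyl group stays on C8, the nitrogen with its ethyl and methyl groups stays on C4, and the formal charges are gone. Two bonds form, C8-N3 and O2-C4. As drawn, from left to right, this step is a 1,3-dipolar cycloaddition of a nitrile oxide to a nitrile. At the transition state, the reacting atoms form a ring of five atoms.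

How high is that saddle point, and does its height have one value or several? The question needs a reference. Unless something else is named, an energy here is an electronic energy at ωB97M-V/def2-TZVP on geometries from B3LYP-D3(BJ)/def2-SVP in the gas phase, and a barrier is counted from the separated molecules. On that reference, the step has a barrier in electronic energy above the separated molecules at ωB97M-V/def2-TZVP//B3LYP-D3(BJ)/def2-SVP in the gas phase that comes to 10.0 kcal/mol. This is the bare electronic energy, and each kind of energy below starts from it.

What does zero-point energy do to that figure? With it included, the step has a barrier in electronic energy with zero-point energy above the separated molecules at ωB97M-V/def2-TZVP//B3LYP-D3(BJ)/def2-SVP in the gas phase that comes to 10.8 kcal/mol. Going from electronic energy to electronic energy with zero-point energy at B3LYP-D3(BJ)/def2-SVP in the gas phase moves the barrier, counted from the separated molecules, by 0.8 kcal/mol, which counts as about the same.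

Does enthalpy move it any further? The calculation arrives at a barrier in enthalpy above the separated molecules at ωB97M-V/def2-TZVP//B3LYP-D3(BJ)/def2-SVP in the gas phase that comes to 10.3 kcal/mol.

The next quantity is the one that enters a rate constant: it measures the cost of reaching the saddle point from the reactants at a given temperature and standard state, with thermal motion counted. What does it come to here? The step has a barrier in free energy (harmonic, 1 atm) above the separated molecules at ωB97M-V/def2-TZVP//B3LYP-D3(BJ)/def2-SVP in the gas phase that comes to 23.1 kcal/mol. Going from electronic energy to free energy (harmonic, 1 atm) at B3LYP-D3(BJ)/def2-SVP in the gas phase raises the barrier, counted from the separated molecules, by 13.1 kcal/mol.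

Which value results when the low modes receive their own treatment? The computed step then has a barrier in free energy (low modes after Grimme, 1 atm) above the separated molecules at ωB97M-V/def2-TZVP//B3LYP-D3(BJ)/def2-SVP in the gas phase that comes to 24.1 kcal/mol.

What does the standard state contribute? This choice applies to both treatments of the low modes. One treatment gives a barrier in free energy (harmonic, 1 M) above the separated molecules at ωB97M-V/def2-TZVP//B3LYP-D3(BJ)/def2-SVP in the gas phase that comes to 21.2 kcal/mol. The other gives a barrier in free energy (low modes after Grimme, 1 M) above the separated molecules at ωB97M-V/def2-TZVP//B3LYP-D3(BJ)/def2-SVP in the gas phase that comes to 22.2 kcal/mol. Going from electronic energy to free energy (low modes after Grimme, 1 M) at B3LYP-D3(BJ)/def2-SVP in the gas phase raises the barrier, counted from the separated molecules, by 12.2 kcal/mol.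

Where does the path end, once the ring stands? The step closes with a reaction energy of -59.5 kcal/mol in electronic energy between the minima at the two ends of the path at ωB97M-V/def2-TZVP//B3LYP-D3(BJ)/def2-SVP in the gas phase. It also has a reaction energy of -52.5 kcal/mol in electronic energy between the minima at the two ends of the path at B3LYP-D3(BJ)/def2-SVP in the gas phase.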